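The reaction begins from two molecules, the nitrone `C1CC1[N+:8](=[CH2:1])[O-:6]` and the alkyne `CC(=O)OC[C:4]#[C:2]C`. In the nitrone, the nitrogen N8 carries a cyclopropyl group and a formal positive charge, the oxygen O6 carries a formal negative charge, and the carbon C1 is an unsubstituted methylene end joined to N8 by a double bond. In the alkyne, the triple bond joins C2, which bears a methyl group, to C4, which bears an acetoxymethyl group. That group links C4 through a methylene carbon to the ester oxygen, two bonds away. Neither alkyne carbon bears a hydrogen, and both carry a saturated carbon.

The two ends of the nitrone can meet the two ends of the alkyne in two ways, and each way closes a five-membered ring. Path 1 is drawn as `C1CC1[N+:8](=[CH2:1])[O-:6].CC(=O)OC[C:4]#[C:2]C>>CC(=O)OC[C:4]1=[C:2](C)[CH2:1][N:8](C2CC2)[O:6]1`: C1-C2 forms and O6-C4 forms, giving `CC(=O)OCC1=C(C)CN(C2CC2)O1`. Path 2 is drawn as `C1CC1[N+:8](=[CH2:1])[O-:6].CC(=O)OC[C:4]#[C:2]C>>CC(=O)OC[C:4]1=[C:2](C)[O:6][N:8](C2CC2)[CH2:1]1`: C1-C4 forms and O6-C2 forms, giving `CC(=O)OC[C:4]1=[C:2](C)[O:6][N:8](C2CC2)[CH2:1]1`. The ring of the path 1 product runs through O6, N8, C1, C2 and C4. The ring of the path 2 product runs through O6, N8, C1, C4 and C2. The nitrogen and oxygen stay bonded in both products, C1-N8 drops to a single bond, and the former triple bond stands as the double bond of the ring. The fork therefore lies wholly in the pairing of the ends, and the two products are isomers.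

From the structures alone, the forecaster reasoned that C1 beside the substituted nitrogen would offer less room than the oxygen end. It judged that the acetoxymethyl group would need more room than the methyl group. The forecaster reasoned that the larger group would sit best on the carbon that meets oxygen. The forecaster thought that the ester oxygen would draw density inductively from C4 and leave that carbon slightly the more electrophilic end, but was probably mistaken, as such a group usually makes the far carbon, here C2, the more electrophilic one. It also thought that the nitrone oxygen would be the more nucleophilic terminus and, on its view of the alkyne, would pair naturally with C4. On that reasoning, path 2 should reverse both effects, and the forecaster expected that path 1 would have the lower barrier.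

Energies are given in electronic energy at ωB97M-V/def2-TZVP//B3LYP-D3(BJ)/def2-SVP in the gas phase and a barrier is counted from the separated molecules, unless something else is named. On the barriers, the blind forecast that path 1 would have the lower barrier does not hold: the barrier in electronic energy above the separated molecules at ωB97M-V/def2-TZVP//B3LYP-D3(BJ)/def2-SVP in the gas phase on path 1, 12.7 kcal/mol, and that on path 2, 12.2 kcal/mol, are about the same.

The transition states can now be taken one at a time. At each of them the reacting atoms form a ring of five atoms, made up of C1, N8, O6, C2 and C4. The bond orders are of Wiberg's kind, in the IAO basis, at B3LYP-D3(BJ)/def2-SVP. For the pairing of path 1, C1-C2 has made 37% of its change in bond order at the transition state of path 1, and O6-C4 has made 28% of its change in bond order. The other pairing gives a parallel account: C1-C4 has made 38% of its change in bond order at the transition state of path 2, and O6-C2 has made 27% of its change in bond order. Set beside each other, the two paths are about the same in the mean share of their change in bond order that the two forming bonds have made and the synchronicity, all at the transition state. As for the place of the saddle point along the reaction coordinate, the transition state is early in both paths.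

Now the two barriers can be placed next to each other, and the barrier in electronic energy above the separated molecules at ωB97M-V/def2-TZVP//B3LYP-D3(BJ)/def2-SVP in the gas phase of path 2 and that of path 1 lie 0.5 kcal/mol apart, which counts as about the same. In the calculation, path 2 and path 1 lie too close to name a winner.

The two paths part more clearly at their products, the isomeric rings drawn above: the reaction energy in electronic energy between the separate, relaxed molecules of the two sides at ωB97M-V/def2-TZVP//B3LYP-D3(BJ)/def2-SVP in the gas phase on path 2, -54.8 kcal/mol, is lower than that on path 1, -52.2 kcal/mol. The two saddle points also have energies at the level of their own geometries, and there the barrier in electronic energy above the separated molecules at B3LYP-D3(BJ)/def2-SVP in the gas phase on path 1, 7.2 kcal/mol, and that on path 2, 6.6 kcal/mol, are about the same.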